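My notes give several barriers for one and the same saddle point: which of them is the barrier?

Let us start with the drawing: `C[N:6]1[C:3](=[O:4])[C:9](=[O:7])[C:10](C(=O)C(F)(F)F)=[C:8]1C(F)(F)F>>C/[N:6]=[C:8](\C(F)(F)F)[C:10](C(=O)C(F)(F)F)=[C:9]=[O:7].[C-:3]#[O+:4]`. The ring on the left has five atoms. Going round it, they are N6, C3, C9, C10 and C8. N6 carries a methyl group and is bonded to both C3 and C8. C3 carries O4 and C9 carries O7, so two carbonyl groups stand next to each other in the ring. C10 carries a trifluoroacetyl group and C8 carries a trifluoromethyl group, and a double bond joins these two ring atoms. On the right, C3 and O4 have left as carbon monoxide, and the remaining chain runs from N6 through C8 and C10 to C9 and O7. N6-C3 breaks and C3-C9 breaks, so the ring opens. C9-C10 rises to a double bond, N6-C8 rises to a double bond, C3-O4 rises to a triple bond, and C10-C8 drops to a single bond. The step drawn here, read from left to right, is a loss of carbon monoxide from a pyrrole-2,3-dione to an imidoylketene.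

How high is the climb to the saddle point? In which kind of energy is that height counted, and from which zero? We take these questions in turn, and we need a convention for the opening number. Unless something else is named, an energy here is an electronic energy at ωB97M-V/def2-TZVP on geometries from B3LYP-D3(BJ)/def2-SVP in the gas phase, and a barrier is counted from the reactant at its lowest located minimum.

On that footing the climb comes out as a barrier of 39.0 kcal/mol in electronic energy above the reactant at its lowest located minimum at ωB97M-V/def2-TZVP//B3LYP-D3(BJ)/def2-SVP in the gas phase. Now we go from one kind of energy to the next. With zero-point energy included, the step has a barrier of 35.7 kcal/mol in electronic energy with zero-point energy above the reactant at its lowest located minimum at ωB97M-V/def2-TZVP//B3LYP-D3(BJ)/def2-SVP in the gas phase. Enthalpy is the next kind, with a barrier of 36.5 kcal/mol in enthalpy above the reactant at its lowest located minimum at ωB97M-V/def2-TZVP//B3LYP-D3(BJ)/def2-SVP in the gas phase. Free energy comes next, and the harmonic treatment gives a barrier of 34.9 kcal/mol in free energy (harmonic, 1 atm) above the reactant at its lowest located minimum at ωB97M-V/def2-TZVP//B3LYP-D3(BJ)/def2-SVP in the gas phase.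

The treatment of low modes after Grimme places the entropy of each vibration between that of a harmonic oscillator and that of a free rotor, the softer the vibration the closer to the rotor, and it keeps zero-point energy and enthalpy harmonic. With those low modes, the step has a barrier of 35.0 kcal/mol in free energy (low modes after Grimme, 1 atm) above the reactant at its lowest located minimum at ωB97M-V/def2-TZVP//B3LYP-D3(BJ)/def2-SVP in the gas phase.

The standard state is the last thing to vary. On the other standard state, the harmonic treatment gives a barrier of 34.9 kcal/mol in free energy (harmonic, 1 M) above the reactant at its lowest located minimum at ωB97M-V/def2-TZVP//B3LYP-D3(BJ)/def2-SVP in the gas phase, and the treatment after Grimme gives a barrier of 35.0 kcal/mol in free energy (low modes after Grimme, 1 M) above the reactant at its lowest located minimum at ωB97M-V/def2-TZVP//B3LYP-D3(BJ)/def2-SVP in the gas phase.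

That leaves the zero. The left side of the drawing holds one molecule. From which point is the count made? The minimum at the reactant end of the path is a starting point of its own, and from it the climb is a barrier of 39.1 kcal/mol in electronic energy above the minimum at the reactant end of the path at ωB97M-V/def2-TZVP//B3LYP-D3(BJ)/def2-SVP in the gas phase.

Now for where the step leads. The path ends with a 20.3 kcal/mol reaction energy in electronic energy between the minima at the two ends of the path at ωB97M-V/def2-TZVP//B3LYP-D3(BJ)/def2-SVP in the gas phase. It also has a 30.0 kcal/mol reaction energy in electronic energy between the minima at the two ends of the path at B3LYP-D3(BJ)/def2-SVP in the gas phase.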